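As drawn, the reactant `O=[C:1](O)[C@@H:2](O)[CH2:5]O` is a chain of three carbon atoms. C1 is the carbon of the carboxylic acid group, bonded to a carbonyl oxygen, a hydroxyl oxygen and C2. C2 bears a hydroxyl group and one hydrogen and is the stereocentre of the molecule. C5 is the terminal carbon; it carries a hydroxyl group and two hydrogens, and H5 is one of these. The products are the enediol `O/[CH:5]=[CH:2]\O`, which keeps C2 and C5 with their hydroxyl groups, and formic acid `O=[CH:1]O`, which keeps C1 and takes up H5.

Read off these structures, C1-H5 forms, while C5-H5 breaks and C2-C1 breaks. C2-C5 rises to a double bond. H5 passes from one carbon to another carbon that is separated from it by C2. The reacting atoms C1, C2, C5 and H5 close a ring of four atoms at the transition state.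

From the structures alone, the forecaster reasoned that a hydrogen transfer through a ring of this size should be costly. It thought that the hydroxyl groups on C2 and C5 would support the developing double bond, and that the carboxyl carbon would be a good acceptor for a hydride-like hydrogen. The forecaster expected these effects to soften the barrier somewhat. The forecaster argued that C1 would have to swing toward H5 before any transfer could occur, so that the stretching of C2-C1 should run ahead of the making of C1-H5. The hydrogen migration was expected to complete only past the saddle point. The forecaster concluded that the path should show two stages through one transition state, and that this transition state should lie late.

Two conventions are needed for following the path. On energies, energies are given in electronic energy at B3LYP-D3(BJ)/def2-SVP in the gas phase, unless something else is named, and a barrier is counted from the minimum at the reactant end of the path. On the electronic descriptors, the charges are IAO charges and the bond orders are of Wiberg's kind, in the IAO basis.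

The place to look at the reactant end is the distance between H5 and the carboxyl carbon, set beside the two bonds that are to be given up: 3% into the stretch of the path in which the bonds change, the electronic energy at B3LYP-D3(BJ)/def2-SVP in the gas phase stands at 36.3 kcal/mol above the minimum at the reactant end of the path; C1-H5 is 1.80 Å long (bond order 0.07), C5-H5 is 1.21 Å long (0.84), C2-C1 is 1.53 Å long (0.93).

How high is the top of the path? The path's own level yields a barrier in electronic energy above the minimum at the reactant end of the path at B3LYP-D3(BJ)/def2-SVP in the gas phase that comes to 77.2 kcal/mol. A single-point refinement on the same geometries yields a barrier in electronic energy above the minimum at the reactant end of the path at ωB97M-V/def2-TZVP//B3LYP-D3(BJ)/def2-SVP in the gas phase that comes to 80.7 kcal/mol. With regard to the height, the blind forecast of 70.0 kcal/mol for the barrier in electronic energy above the minimum at the reactant end of the path at B3LYP-D3(BJ)/def2-SVP in the gas phase came out 7.2 kcal/mol too low.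

Where on the path does this maximum stand? The transition state comes at 35% of the stretch of the path in which the bonds change. The blind forecast that the transition state would be late does not hold: judged by how far the bond changes have come, the transition state is central.

The next question concerns the sequence of the bond changes, beginning with the two bonds to the migrating hydrogen. In the calculation, along the path C5-H5 and C1-H5 change together. The carbon-carbon bond to the carboxyl group is the remaining one to place, and here along the path C2-C1 lags behind C5-H5. Turning to the sequence proposed for the new bond and the cleaving one: the blind forecast that C2-C1 would change before C1-H5 along the path does not hold: along the path C2-C1 lags behind C1-H5. As to the form of the profile, the forecast that the path would run in two stages does not hold: the path has a single stage.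

What remains to be inspected is the product end, where the attention goes to the separation of C1 from C2 and to the hydrogen now attached to the formic acid carbon: 97% into the stretch of the path in which the bonds change, the electronic energy at B3LYP-D3(BJ)/def2-SVP in the gas phase stands at 39.5 kcal/mol above the minimum at the reactant end of the path; C1-H5 is 1.10 Å long (bond order 0.89), C5-H5 is 2.40 Å long (0.00), C2-C1 is 2.20 Å long (0.17).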